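`[BH3-:1][NH3+:8].FC(F)[C:3](C1CCCC1)=[O:2]>>[BH2:1][NH2:8].FC(F)[C@H:3](C1CCCC1)[OH:2]`

`[BH3-:1][NH3+:8].COc1cccc([C:3](C(F)F)=[O:2])c1>>[BH2:1][NH2:8].COc1cccc([C@H:3](C(F)F)[OH:2])c1`

One class holds both reactions shown: taken from left to right as drawn, either one is a transfer of two hydrogens from an amine borane to a carbonyl group.

The single change between the two structures is the group on C3: a cyclopentyl group in the cyclopentyl member, a 3-methoxyphenyl group in the 3-methoxyphenyl member. The cyclopentyl group is a saturated ring of five carbons. The 3-methoxyphenyl group is a benzene ring of six carbons with a methoxy group meta to the point of attachment. On the left-hand side of both members stand the amine borane and a ketone. In the amine borane, B1 bears H1 and a formal negative charge, and N8 bears H8 and a formal positive charge. In the ketone, C3 is doubly bonded to O2 and carries a difluoromethyl group besides the varied group. On the right-hand side stand a compound in which B1 and N8 each bear two hydrogens and no formal charge, and a secondary alcohol in which C3 carries the former H1 and O2 carries the former H8. Two bonds form, H1-C3 and H8-O2. Two bonds break, B1-H1 and H8-N8. C3-O2 drops to a single bond. On each side the varied group is bonded through one ring carbon directly to C3, an atom whose bonds change. The methoxy group of the 3-methoxyphenyl member lies further off, on the ring.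

The reaction energies compared are electronic ones, for the gas phase; which member has the lower, that is the more negative, reaction energy is said only for differences above 1.0 kcal/mol; the structures of reactants and products were optimised once, at B3LYP-D3(BJ)/def2-SVP, and both levels use them; one definition serves both members: right-hand side less left-hand side, taken between the separate, relaxed molecules of the two sides.

At B3LYP/def2-SVP the cyclopentyl member shows a reaction energy of -24.4 kcal/mol, the 3-methoxyphenyl member one of -21.7 kcal/mol; the difference comes to 2.7 kcal/mol, and the lower value belongs to the cyclopentyl member.

For the reaction energy at B3LYP-D3(BJ)/def2-SVP the calculation returns -24.8 kcal/mol for the cyclopentyl member and -22.0 kcal/mol for the 3-methoxyphenyl member: the cyclopentyl member is lower in reaction energy by 2.8 kcal/mol.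

Run the 3-methoxyphenyl member's reaction forwards and the cyclopentyl member's backwards, on paper: the energy of that exchange is the 3-methoxyphenyl member's reaction energy less the cyclopentyl member's.

The shifts from B3LYP/def2-SVP to B3LYP-D3(BJ)/def2-SVP are -0.4 kcal/mol (the cyclopentyl member) and -0.3 kcal/mol (the 3-methoxyphenyl member); with its sign, the difference is +2.7 kcal/mol before and +2.8 kcal/mol after the change, 0.1 kcal/mol apart.

In this class, where 271 pairs of 249 reactions are counted, a reaction energy shifts by 0.5 kcal/mol in the median, a difference by 0.3 kcal/mol (sizes only); eight in ten differences change by 0.6 kcal/mol at most; ranking is possible at B3LYP/def2-SVP for 202 pairs: at B3LYP-D3(BJ)/def2-SVP the ranking comes out the same in 187, opposite in none, too close to call in 15; this pair is part of that count.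

Given a further pair from this class, take the difference as it stands at B3LYP/def2-SVP and use that value at B3LYP-D3(BJ)/def2-SVP: eight pairs out of ten stay within 0.6 kcal/mol; the ranking is kept in 187 of 202 ranked pairs; one reaction energy alone shifts by 0.5 kcal/mol in the median, more than the 0.3 kcal/mol of a difference but short of double; agreement between the two settings is counted; the accuracy of either level is a separate matter.

Held against that rule, this pair's difference changes by 0.1 kcal/mol, within the rule's 0.6 kcal/mol; the ranking is the same both times: the cyclopentyl member lies lower at B3LYP/def2-SVP and at B3LYP-D3(BJ)/def2-SVP.

How often such an estimate holds was counted on some computed cases of the class; for further cases it may hold less often.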